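In `CC(=O)O[C:7]1=[CH:3][S:4][C@H:1]1C>>CC(=O)O/[C:7]([CH:3]=[S:4])=[CH:1]\C`, one bond has to be broken, S4-C1, and none has to be made between unbonded atoms. As drawn, from left to right, this step is a four-electron ring opening of a 2H-thiete. The reactant is a four-membered ring of C1, S4, C3 and C7, with a C3-C7 double bond. C7 carries an acetoxy group through its ester oxygen, and C3 carries a hydrogen. C1, a stereocentre bonded to S4 and C7, carries a hydrogen and a methyl group. On ring opening, C3-C7 drops to a single bond, S4-C3 rises to a double bond, and C7-C1 rises to a double bond. The product is an open-chain thioaldehyde: C3 now bears a terminal sulfur, and C1, now an alkene carbon, bears its methyl group cis to the acetoxy oxygen on C7. The geometries come from B3LYP-D3(BJ)/def2-SVP; the barriers, electronic energies in the gas phase, count from the reactant at its lowest located minimum. At B3LYP-D3(BJ)/def2-SVP this step's barrier is 23.0 kcal/mol, at ωB97M-V/def2-TZVP 29.6 kcal/mol: a move by +6.6 kcal/mol. In its class the 106 steps computed alike have a median move of +6.3 kcal/mol; the middle eight tenths reach from +5.5 kcal/mol to +7.8 kcal/mol: this step lies inside that span. To estimate the barrier at ωB97M-V/def2-TZVP of a next step computed alike, take its barrier at B3LYP-D3(BJ)/def2-SVP, add the median of the class and keep 1.5 kcal/mol as allowance; eight of ten or more of the counted steps lay inside. Left as it stands, this step's 23.0 kcal/mol at B3LYP-D3(BJ)/def2-SVP lies 6.6 kcal/mol from its barrier at ωB97M-V/def2-TZVP; with the median added the sum reads 29.3 kcal/mol and misses by 0.3 kcal/mol: within the allowance. This step is itself among the 106 steps counted.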